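`O=[C:3]=[CH:5]F.C1CC1[CH:6]=[O:2]>>O=[C:3]1[C@H:5](F)[C@@H:6](C2CC2)[O:2]1`

`O=[C:3]=[CH:5]Cl.C1CC1[CH:6]=[O:2]>>O=[C:3]1[C@@H:5](Cl)[C@H:6](C2CC2)[O:2]1`

The two reactions shown share their class: either one, taken from left to right as drawn, is a [2+2] cycloaddition of a ketene with a carbonyl compound to a beta-lactone.

In the fluoro member and the chloro member alike, the left-hand side holds cyclopropanecarbaldehyde, with the aldehyde carbon C6 bearing the cyclopropyl group and double-bonded to O2. Beside it stands a ketene, with C3 as its central carbon and C5 as its terminal carbon. The right-hand side of each reaction is one molecule, whose four-membered ring carries the cyclopropyl group and the halogen on neighbouring carbons. The atoms of that ring run in the order C3, C5, C6, O2. Two bonds are new on the right-hand side: C5-C6 and C3-O2. C5-C3, double in the ketene, drops to a single bond, and C6-O2, double in the aldehyde, drops to a single bond. The one group changed is the halogen: fluorine in the fluoro member, chlorine in the chloro member. It stands on C5 on both sides of each reaction. C5 is itself an atom whose bonds change.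

Lower means further towards the negative; at 1.0 kcal/mol or less apart, two reaction energies are too close to call; the level B3LYP-D3(BJ)/def2-SVP and electronic energy are common to the four reaction energies; the structures of reactants and products were optimised once, in the gas phase, and both media use them; right-hand side less left-hand side, taken between the separate, relaxed molecules of the two sides: that is either member's reaction energy. The fluoro member's reaction energy in the gas phase amounts to -41.4 kcal/mol, the chloro member's to -34.7 kcal/mol: the fluoro member is lower in reaction energy by 6.7 kcal/mol. In a conductor-like polarizable continuum model of acetonitrile the reaction energy of the fluoro member is -41.2 kcal/mol and that of the chloro member -34.7 kcal/mol; the fluoro member's reaction energy is the lower of the two, by 6.5 kcal/mol. The chloro member's reaction energy less the fluoro member's equals the energy of an exchange on paper, in which the chloro member's reaction runs forwards and the fluoro member's backwards. The shifts from the gas phase to the conductor-like model of acetonitrile are +0.2 kcal/mol (the fluoro member) and 0.0 kcal/mol (the chloro member); that takes the difference from +6.7 kcal/mol to +6.5 kcal/mol: a change of 0.2 kcal/mol. From 357 reactions of this class 461 pairs were formed and counted: by size, reaction energies shift by 0.5 kcal/mol in the median and differences change by 0.3 kcal/mol; eight in ten differences change by no more than 0.8 kcal/mol; 393 pairs can be ranked in the gas phase, and in the conductor-like model of acetonitrile the ranking is unchanged in 383, reversed in none and lost, as too close, in 10; this pair was itself counted. On a further pair from this class, the difference in the conductor-like model of acetonitrile can be put equal to the one in the gas phase, a rule that is off by 0.8 kcal/mol or less eight times out of ten; the ranking is kept in 383 of 393 ranked pairs; single reaction energies are shifted more, but less than twice as much: 0.5 kcal/mol against 0.3 kcal/mol in the median; agreement between the two settings is counted; the accuracy of the continuum model is a separate matter. In this pair the difference changes by 0.2 kcal/mol, within the rule's 0.8 kcal/mol; the ranking is the same both times: the fluoro member lies lower in the gas phase and in the conductor-like model of acetonitrile.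

How often such an estimate holds was counted on some computed cases of the class; for further cases it may hold less often.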